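Good morning. Look at what sits on the reacting atoms in the reaction on the board: `C/[N:4]=[CH:5]/[CH:8]=[C:9](/c1ccoc1)[CH3:6]>>C[NH:4]/[CH:5]=[CH:8]\[C:9](c1ccoc1)=[CH2:6]`. Start on the left. N4 carries a methyl group without a label and is joined by a double bond to C5. C5 bears one hydrogen and is linked by a single bond to C8, which bears one hydrogen too. C8 is joined by a double bond to C9. C9 holds two groups. One is the methyl group C6, which carries H6. The other is a furan ring. So the chain runs N4, C5, C8, C9, C6, with H6 on the end opposite N4.

Now read the right side the same way. The former H6 sits on N4, which keeps its methyl group. C9 keeps the furan ring, and C6 is a methylene end on C9.

As drawn, from left to right, this step is a [1,5] sigmatropic shift of hydrogen from a methyl group, cis to the imine carbon and facing the lone pair of nitrogen, to the nitrogen of a 1-azadiene, giving a dienamine.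

Compare the two sides, and you can name the bonds that change. H6-N4 forms and H6-C6 breaks. C6-C9 rises to a double bond and C8-C5 rises to a double bond. C9-C8 drops to a single bond and C5-N4 drops to a single bond.

The drawing leaves two things open: where the transition state lies and how high the barrier is. For those we need the calculation, and you need its terms. Unless something else is named, barriers are counted from the minimum at the reactant end of the path and given in electronic energy, in the gas phase, at B3LYP-D3(BJ)/def2-SVP. Bond orders are Wiberg bond orders in the IAO basis and charges are IAO charges. The path has a single stage.

Where on that path does the transition state lie? 43% of the stretch of the path in which the bonds change lies before the transition state. Put your eyes on H6, N4 and C6 at that point. 43% into the stretch of the path in which the bonds change, the electronic energy at B3LYP-D3(BJ)/def2-SVP in the gas phase stands at 25.5 kcal/mol above the minimum at the reactant end of the path; H6-N4 is 1.31 Å long (bond order 0.46), H6-C6 is 1.41 Å long (0.43).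

How far have the bond changes come at this transition state? Judged by how far the bond changes have come at the transition state, 52% on average (under 40% early, over 60% late), the transition state is central; the per cent of the stretch says where it lies on the way, which is another measure.

How high is the barrier? The calculation gives a barrier that comes to 25.5 kcal/mol in electronic energy above the minimum at the reactant end of the path at B3LYP-D3(BJ)/def2-SVP in the gas phase. Beside it stands a barrier that comes to 28.5 kcal/mol in electronic energy above the minimum at the reactant end of the path at ωB97M-V/def2-TZVP//B3LYP-D3(BJ)/def2-SVP in the gas phase.

Now follow the path onward and look again at H6, N4 and C6. 98% into the stretch of the path in which the bonds change, the electronic energy at B3LYP-D3(BJ)/def2-SVP in the gas phase stands at 11.2 kcal/mol above the minimum at the reactant end of the path; H6-N4 is 1.02 Å long (bond order 0.83), H6-C6 is 1.94 Å long (0.05). At 98% of that stretch the path is not yet at its end: the energy there lies 6.4 kcal/mol above the minimum at the product end of the path. The step has a 4.8 kcal/mol reaction energy in electronic energy between the minima at the two ends of the path at B3LYP-D3(BJ)/def2-SVP in the gas phase.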